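Question: for the rearrangement `CN(C)[c:7]1ccc[c:4]([O:10][CH2:1][CH:8]=[CH2:3])[cH:6]1>>CN(C)[C:7]1=CC=C[C:4](=[O:10])[C@@H:6]1[CH2:3][CH:8]=[CH2:1]`, how do the changing bonds move along the path, where does the transition state lie, and how high is the barrier?

Start from the structures as drawn. The reactant `[CH2:3]=[CH:8][CH2:1][O:10][c:4]1ccc[c:7](N(C)C)[cH:6]1` is a benzene ring whose carbon C4 carries the ether oxygen O10. O10 is bonded to the methylene carbon C1, C1 to C8, and C8 is doubly bonded to the terminal carbon C3. The ring carbon C6 bears a hydrogen and stands between C4 and C7, and C7 carries the dimethylamino group. In the product `[CH2:1]=[CH:8][CH2:3][C@H:6]1[C:4](=[O:10])C=CC=[C:7]1N(C)C` the allyl chain is attached to C6 through C3. The bond C6-C3 forms. The bond O10-C1 breaks. C4-O10 rises to a double bond, and so does C1-C8, while C8-C3 drops to a single bond. At the transition state the atoms O10, C4, C6, C3, C8 and C1 make up a ring of six in the boat shape, and C7 lies outside it.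

What would one expect from these structures alone? The forecaster reasoned that the ring gives up its cyclic conjugation on the way to the dienone, and it thought that this would keep the barrier above that of an aliphatic shift of the same kind. The forecaster argued that the dimethylamino group next to C6 should help the new carbon-carbon bond, and that its conjugation through the diene to the carbonyl group should stabilise the product side and take something off the barrier. The boat arrangement was expected to add a cost from eclipsing and poorer overlap. For the sequence, the forecaster pictured a dissociative transition state, so the ether bond should stretch while the new bond would still be long. The forecaster assumed a saddle point midway between the two ends, and it expected no intermediate or shoulder.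

Now follow the path from the reactant end. Two conventions apply: energies are given in electronic energy at B3LYP-D3(BJ)/def2-SVP in the gas phase, unless something else is named, and a barrier is counted from the minimum at the reactant end of the path, and bond orders are Wiberg bond orders in the IAO basis. On the climb, look at the ether bond and at the gap between C6 and C3: at 23% of the stretch of the path in which the bonds change the electronic energy at B3LYP-D3(BJ)/def2-SVP in the gas phase is 27.7 kcal/mol above the minimum at the reactant end of the path, with C6-C3 at 2.53 Å (bond order 0.09), O10-C1 at 1.77 Å (0.68). Where does the summit stand? The transition state comes at 52% of the stretch of the path in which the bonds change. The blind forecast that the transition state would be central holds: judged by how far the bond changes have come, the transition state is central. The climb to that summit comes out as a 35.6 kcal/mol barrier in electronic energy above the minimum at the reactant end of the path at B3LYP-D3(BJ)/def2-SVP in the gas phase. Beside it stands a 42.2 kcal/mol barrier in electronic energy above the minimum at the reactant end of the path at ωB97M-V/def2-TZVP//B3LYP-D3(BJ)/def2-SVP in the gas phase. On the height, the blind forecast of 33.0 kcal/mol for the barrier in electronic energy above the minimum at the reactant end of the path at B3LYP-D3(BJ)/def2-SVP in the gas phase lies 2.6 kcal/mol under the calculated value.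

Beyond the summit, look at the same two contacts again: at 75% of the stretch of the path in which the bonds change the electronic energy at B3LYP-D3(BJ)/def2-SVP in the gas phase is 30.5 kcal/mol above the minimum at the reactant end of the path, with C6-C3 at 1.99 Å (bond order 0.65), O10-C1 at 2.33 Å (0.10). Now the sequence of the two bonds. The blind forecast that O10-C1 would change before C6-C3 along the path holds: along the path C6-C3 lags behind O10-C1. As for the course of the path as a whole, the forecast that the path would run in one stage holds: the path has a single stage.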